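`C[N-:2][N+:3]#[C:1]C(F)(F)F.C[C:5](C)=[CH2:4]`

Five atoms make up the ring in which the bonds change at the saddle point: N2, N3, C1, C5 and C4, in that order around it. The reaction as drawn is `C[N-:2][N+:3]#[C:1]C(F)(F)F.C[C:5](C)=[CH2:4]>>C[N:2]1[N:3]=[C:1](C(F)(F)F)[C:5](C)(C)[CH2:4]1`. The step drawn here, read from left to right, is a 1,3-dipolar cycloaddition of a nitrile imine to an alkene.

The nitrile imine `C[N-:2][N+:3]#[C:1]C(F)(F)F` has a backbone that runs from C1 through N3 to N2. N2 carries a methyl group and a formal negative charge. N3 carries the formal positive charge, stands between N2 and C1, and has a triple bond to C1. The one other substituent on C1 is the trifluoromethyl group. None of these three atoms bears a hydrogen.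

The alkene `C[C:5](C)=[CH2:4]` has its double bond between C5 and C4. C5 bears two methyl groups and no hydrogen, and C4 is a methylene end with two hydrogens. The two ends of this alkene differ, and the drawing pairs them with the ends of the nitrile imine in one particular way.

Two bonds form. C1-C5 joins the carbon with the trifluoromethyl group to the carbon with the two methyl groups. N2-C4 joins the nitrogen with the methyl group to the methylene end. C1-N3 drops to a double bond, and C5-C4 drops to a single bond. No hydrogen moves, and no bond inside the trifluoromethyl group or the methyl groups changes.

The new ring of five atoms in the product carries no formal charge. In it N2 bears its methyl group and N3 bears no substituent, while C1 keeps the trifluoromethyl group, C5 its two methyl groups and C4 its two hydrogens.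

B3LYP-D3(BJ)/def2-SVP, gas phase, for energies, geometries and harmonic frequencies alike; in this class two molecules meet at the saddle point, and both barriers count from the separated molecules. Added here is the change in zero-point energy, the energy that a molecule's vibrations keep even at absolute zero. The barrier goes from 3.9 kcal/mol in electronic energy to 4.9 kcal/mol with zero-point energy: by +1.0 kcal/mol. Over 176 counted reactions of the class: a median of +1.4 kcal/mol, +0.8 kcal/mol to +1.6 kcal/mol for four in five. Among these reactions a correction of +1.4 kcal/mol brought the electronic barrier to the one with zero-point energy, within a margin of 0.6 kcal/mol, in at least four cases in five. This reaction's own sum, 5.3 kcal/mol, misses the computed 4.9 kcal/mol by 0.4 kcal/mol: inside the margin.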